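I begin where the forecaster began, at the drawn structures. Here is the step: `CS[C:2](=[S:1])[O:3][CH2:6][CH2:4]C(=O)C(F)(F)F>>CS[C:2]([SH:1])=[O:3].O=C(C(F)(F)F)[CH:4]=[CH2:6]`. As drawn, from left to right, this step is a Chugaev elimination. The forecaster pictured a ring in which S1 would reach over for H4.

I check the drawing before going on. C2 carries S1 by a double bond. C2 also carries O3 and a second sulfur with a methyl group. O3 leads to the methylene carbon C6, and C6 is bonded to C4. C4 bears H4 and the trifluoromethyl ketone. H4-S1 forms. H4-C4 breaks. C6-O3 breaks. C4-C6 rises to a double bond, O3-C2 rises to a double bond, and C2-S1 drops to a single bond. I walk round S1, C2, O3, C6, C4 and H4, and that gives the ring of six atoms.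

Now the forecaster's line of thought, step by step. The forecaster reasoned that the ketone on C4 would make H4 acidic. It reasoned that the transfer of H4 to S1 would then be the easy part. The forecaster expected that polarisation to lower the barrier noticeably. The new double bond in conjugation with the ketone should help further. C6 is primary, and the forecaster argued that it would get no carbocation-type help. The forecaster concluded that the carbon-oxygen cleavage would still cost real energy and would keep the barrier from collapsing. H4-C4 should be clearly stretched at the transition state. H4-S1 should already be fairly well formed. The forecaster reasoned that C6-O3 would trail the hydrogen shift. It judged that these two effects would balance, and that the transition state should sit roughly midway overall.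

Now I turn to the calculation. One convention comes in here: what follows is electronic energy with zero-point energy at ωB97M-V/def2-TZVP on geometries from B3LYP-D3(BJ)/def2-SVP in the gas phase wherever nothing else is named, with each barrier counted from the reactant at its lowest located minimum.

How high is the climb? On the geometries optimised at B3LYP-D3(BJ)/def2-SVP, the saddle point's and those of the minima on both sides, the barrier in electronic energy with zero-point energy above the reactant at its lowest located minimum in the gas phase comes to 28.6 kcal/mol at B3LYP-D3(BJ)/def2-SVP, 31.4 kcal/mol at B3LYP/6-31G(d), 27.2 kcal/mol at B3LYP-D3(BJ)/def2-TZVP, 32.2 kcal/mol at ωB97X-D/6-311+G(d,p) and 33.8 kcal/mol at ωB97M-V/def2-TZVP. The blind forecast of 27.0 kcal/mol for the barrier in electronic energy with zero-point energy above the reactant at its lowest located minimum at ωB97M-V/def2-TZVP//B3LYP-D3(BJ)/def2-SVP in the gas phase came out 6.8 kcal/mol too low.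

What about the two ends of the step? I note a reaction energy of 6.7 kcal/mol in electronic energy with zero-point energy between the separate, relaxed molecules of the two sides at ωB97M-V/def2-TZVP//B3LYP-D3(BJ)/def2-SVP in the gas phase.

Does a continuum around the molecule matter? Going from the gas phase to the SMD (solvation model based on density) continuum model of acetonitrile at B3LYP-D3(BJ)/def2-SVP, in electronic energy, moves the barrier, counted from the reactant at its lowest located minimum, by 0.5 kcal/mol, which counts as about the same. The other medium gets the same test: going from the gas phase to the SMD (solvation model based on density) continuum model of toluene at B3LYP-D3(BJ)/def2-SVP, in electronic energy, moves the barrier, counted from the reactant at its lowest located minimum, by 0.1 kcal/mol, which counts as about the same.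

Next I go to the saddle point itself. The optimised structure has a single imaginary frequency of 1017i cm-1. H4-C4 makes up 55% of the stretching of the three forming and breaking bonds in the imaginary mode, and H4-S1 makes up 42% of the stretching of the three forming and breaking bonds in the imaginary mode. C6-O3 makes up 3% of the stretching of the three forming and breaking bonds in the imaginary mode.

I take the bonds at the migrating hydrogen one at a time. On the carbon side I read H4-C4 at 1.10 Å at the reactant end of the path and H4-C4 at 1.46 Å at the transition state. The forecast of 1.45 Å for H4-C4 came out 0.01 Å too short, which counts as a hit.

I move to the sulfur side. The path gives H4-S1 at 1.35 Å at the product end of the path and H4-S1 at 1.57 Å at the transition state. The forecast of 1.55 Å for H4-S1 came out 0.02 Å too short, which counts as a hit.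

The carbon-oxygen bond comes next. I find C6-O3 at 1.43 Å at the reactant end of the path and C6-O3 at 1.80 Å at the transition state. The four atoms of the breaking bonds show an angle H4-C4-C6-O3 of -15° at the transition state.

Lengths alone leave me short, and I want bond orders and charges too. By bond order is meant the Wiberg bond order in the IAO basis, by charge the IAO charge, at B3LYP-D3(BJ)/def2-SVP. The saddle point has a bond order of 0.55 for H4-S1 at the transition state, a bond order of 0.35 for H4-C4 and a bond order of 0.51 for C6-O3. Around the ring I also read a bond order of 1.26 for C4-C6, a bond order of 1.45 for O3-C2 and a bond order of 1.28 for C2-S1. The bond order of H4-C4 at the transition state, 0.35, is smaller than that of C6-O3, 0.51. At the thiocarbonyl sulfur I set two charges side by side: S1 with a charge of -0.19 e at the reactant end of the path and S1 with a charge of -0.06 e at the transition state.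

How far has each bond come? H4-S1 stands at 57% of its change in bond order, and H4-C4 stands at 61% of its change in bond order. At the transition state, H4-C4 and H4-S1 are about equally far along. C6-O3 stands at 45% of its change in bond order at the transition state. Along the path the bonds change in one stage. The three forming and breaking bonds have made 54% of their change in bond order on average at the transition state. The blind forecast that the transition state would be central holds: the transition state is central.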